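A benzene ring carries two neighbouring substituents in `CC(=O)N(C)c1cccc[c:8]1[O:2][C:6](C)=[S:1]`. Ring carbon C8 bears O2, and O2 is bonded to C6, which holds a methyl group and a double bond to S1. The ring carbon next to C8 bears a nitrogen with a methyl group and an acetyl group, and this amide unit is drawn alike on both sides of the reaction. The step as drawn is `CC(=O)N(C)c1cccc[c:8]1[O:2][C:6](C)=[S:1]>>CC(=O)N(C)c1cccc[c:8]1[S:1][C:6](C)=[O:2]`. The step drawn here, read from left to right, is a 1,3 shift of an aryl group from oxygen to sulfur in O-aryl thiono compounds. Comparing the two sides, C8-S1 forms and C8-O2 breaks. S1 and O2 are both attached to C6, so the ring carbon changes partner within one unit of three atoms. In the product, O2-C6 rises to a double bond and C6-S1 drops to a single bond.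

Three questions are open. How high is the saddle point that separates these two structures? Does that height stay one number when the energies of the same geometries are recomputed by other methods? Where does the step end relative to its start?

To put a figure on the height, a convention is needed: energies are given in electronic energy at ωB97M-V/def2-TZVP//B3LYP-D3(BJ)/def2-SVP in the gas phase and a barrier is counted from the reactant at its lowest located minimum, unless something else is named. The calculation finds a barrier of 43.5 kcal/mol at ωB97M-V/def2-TZVP//B3LYP-D3(BJ)/def2-SVP in the gas phase, in electronic energy, above the reactant at its lowest located minimum for this saddle point. Across the levels applied to these fixed geometries, the barrier in electronic energy above the reactant at its lowest located minimum in the gas phase, always with the saddle point and the minima on both sides as optimised at B3LYP-D3(BJ)/def2-SVP, comes to 41.7 kcal/mol at B3LYP-D3(BJ)/def2-SVP, 41.4 kcal/mol at B3LYP-D3(BJ)/6-31G(d), 39.6 kcal/mol at B3LYP-D3(BJ)/def2-TZVP, 46.0 kcal/mol at M06-2X/6-311+G(d,p) and 43.5 kcal/mol at ωB97M-V/def2-TZVP. Each value can then be set against the level at which the geometries were optimised. For the first comparison, in electronic energy in the gas phase, the change from B3LYP-D3(BJ)/def2-SVP to B3LYP-D3(BJ)/6-31G(d)//B3LYP-D3(BJ)/def2-SVP moves the barrier, counted from the reactant at its lowest located minimum, by 0.3 kcal/mol: the two values count as about the same. Within the same functional, in electronic energy in the gas phase, the change from B3LYP-D3(BJ)/def2-SVP to B3LYP-D3(BJ)/def2-TZVP//B3LYP-D3(BJ)/def2-SVP lowers the barrier, counted from the reactant at its lowest located minimum, by 2.1 kcal/mol. Turning to a different functional, in electronic energy in the gas phase, the change from B3LYP-D3(BJ)/def2-SVP to M06-2X/6-311+G(d,p)//B3LYP-D3(BJ)/def2-SVP raises the barrier, counted from the reactant at its lowest located minimum, by 4.3 kcal/mol.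

The last question concerns the end of the path. The step has a reaction energy of -12.1 kcal/mol at ωB97M-V/def2-TZVP//B3LYP-D3(BJ)/def2-SVP in the gas phase, in electronic energy, between the minima at the two ends of the path. The path also shows a reaction energy of -10.5 kcal/mol at B3LYP-D3(BJ)/def2-SVP in the gas phase, in electronic energy, between the minima at the two ends of the path.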